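The trimethylsilyl member: `C[Si](C)(C)[N:4]=[N+:3]=[N-:1].C/[CH:2]=[CH:9]/C=O>>C[Si](C)(C)[N:4]1[N:3]=[N:1][C@H:9](C=O)[C@H:2]1C`

The 4-methoxyphenyl member: `COc1ccc([N:4]=[N+:3]=[N-:1])cc1.C/[CH:2]=[CH:9]/C=O>>COc1ccc([N:4]2[N:3]=[N:1][C@@H:9](C=O)[C@@H:2]2C)cc1`

Read from left to right, both reactions drawn here are of one class: each is a 1,3-dipolar cycloaddition of an azide to an alkene.

Same in both: the alkene partner, a four-carbon aldehyde with a trans C2-C9 double bond, a methyl group on C2 and the aldehyde group on C9. Same too: the azide's chain of three nitrogens, N4, N3, N1 in a row, with a formal plus charge drawn on N3 and a formal minus charge on the terminal N1, which carries no substituent. Two bonds form in each reaction: N4-C2 and N1-C9. So the substituted end of the azide joins the methyl-bearing carbon, and the terminal nitrogen joins the aldehyde-bearing carbon. The drawing breaks no bond outright: C2-C9 drops to a single bond, and N4-N3 drops to a single bond.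

The one thing changed is the group on N4. In the trimethylsilyl member, N4 is bonded straight to silicon, which carries three methyl groups. In the 4-methoxyphenyl member, N4 is bonded to a carbon of a benzene ring, with the methoxy group para to that carbon. Either way the group sits directly on a reacting atom, one that gains a bond.

Each product is a triazoline: a ring of five atoms, N4, N3, N1, C9, C2, with a double bond drawn between N3 and N1 and the varied group on N4. C2 and C9 are stereocentres there, each drawn with a set configuration.

All barriers here come from one level, B3LYP-D3(BJ)/def2-SVP, in the gas phase; two barriers that lie 1.0 kcal/mol or less apart count as too close to call; either member's barrier starts from the separated molecules; no structure is optimised anew for the other kind of energy: geometries and harmonic frequencies are those of B3LYP-D3(BJ)/def2-SVP; a free energy here means 298.15 K and an ideal gas at 1 atm for every molecule; the free energy, unlike the electronic energy, counts that two separate molecules give up free motion to reach one saddle point.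

The trimethylsilyl member comes to a barrier of 12.7 kcal/mol in electronic energy, the 4-methoxyphenyl member to one of 11.0 kcal/mol; the 4-methoxyphenyl member's is the lower by 1.7 kcal/mol.

For the trimethylsilyl member the barrier in free energy is 28.0 kcal/mol, for the 4-methoxyphenyl member it is 25.1 kcal/mol; the 4-methoxyphenyl member's is the lower by 2.9 kcal/mol.

With the change of the kind of energy the trimethylsilyl member's barrier moves by +15.3 kcal/mol and the 4-methoxyphenyl member's by +14.1 kcal/mol; the 4-methoxyphenyl member's barrier less the trimethylsilyl member's makes a gap of -1.7 kcal/mol before the change and of -2.9 kcal/mol after, a move of 1.2 kcal/mol.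

With 490 pairs of 505 reactions of this class counted, the same change of the kind of energy moves a barrier by 13.8 kcal/mol in the median and a pair's gap by 0.5 kcal/mol, sizes without sign; eight of ten gaps move by 1.0 kcal/mol or less; where the gap is called in electronic energy, in 278 pairs, the order holds in free energy in 222, turns in none and is too close to call in 56; this pair is among those counted.

For a further pair of this class, carry the gap over from electronic energy to free energy unchanged and allow 1.0 kcal/mol, which covers eight cases of ten; against a gap's 0.5 kcal/mol, a barrier's own median move is 13.8 kcal/mol: twice as much or more; these numbers are on the change of the kind of energy alone, not on how true the harmonic treatment is.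

With 1.2 kcal/mol, the move of this pair's gap lies beyond the allowance of 1.0 kcal/mol; the 4-methoxyphenyl member has the lower barrier in electronic energy and in free energy alike: the order holds.

How often such an estimate holds was counted on some computed cases of the class; for further cases it may hold less often.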